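In `C=[C:1](/[N:4]=[N:7]/N)[C:9](C)=O>>C=[C:1]=[N:4][N:7](N)[C:9](C)=O`, which bonds have to be made and broken, and what barrier does this step carry?

The steps classed with this one are steps that start from one molecule, taken from a public data set and computed anew; they share one pattern of bonds with it: a carbon-nitrogen bond forms, a carbon-carbon bond breaks, a carbon-nitrogen single bond becomes a double bond and a nitrogen-nitrogen double bond becomes a single bond. Membership goes by the changing bonds and by which of them share an atom, not by what else the molecule bears; the largest member has 10 non-hydrogen atoms.

Let us take it from the drawing. The bond to be made is C9-N7, and the bond to be broken is C9-C1. The reactant has no ring. C1 is its branching point: this carbon bears a methylene end through a double bond, and it bears N4 and C9 through single bonds. C9 is the carbonyl carbon of an acetyl group, so it carries a methyl group and a doubly bonded oxygen beside its bond to C1. N4 is doubly bonded to N7, and N7 carries an amino group, which makes a chain of three nitrogens on C1. In the step, C1-N4 rises to a double bond and N4-N7 drops to a single bond. At the saddle point, C1, N4, N7 and C9 form a ring of four atoms. The product has no ring either. New in it is a pair of adjacent double bonds running from the methylene carbon through C1 to N4. C1 now bears those two double bonds and nothing else, N4 bears C1 and N7, and N7 bears N4, the amino nitrogen and the acetyl carbon C9.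

The two barriers told here count from the minimum at the reactant end of the path; in this class one molecule passes through the saddle point; all at B3LYP-D3(BJ)/def2-SVP, geometries and harmonic frequencies too, as an ideal gas at 298.15 K and 1 atm. The Gibbs free energy of activation is the electronic barrier plus the changes in zero-point energy and thermal enthalpy, plus the entropy term, which is minus the temperature times the change in entropy. This step's barrier goes from 66.3 kcal/mol in electronic energy to 64.7 kcal/mol in free energy: by -1.6 kcal/mol. 31 steps counted for the class: a median correction of -1.6 kcal/mol, four in five between -2.7 kcal/mol and -0.6 kcal/mol; this step's correction lies inside that range. With only the electronic barrier of a further step in hand: take off 1.6 kcal/mol, keep 1.1 kcal/mol as margin; at least four of five counted steps lay inside. Here: 64.7 kcal/mol with the median correction, 64.7 kcal/mol by the calculation: 0.0 kcal/mol apart, inside the margin.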